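In the step `N#C[C:5]#[CH:3].C[BH:4]C>>C[B:4](C)[C:5](C#N)=[CH2:3]`, which bonds are made and broken, and what does each side of the step hold?

C5-B4 and C3-H4 are made, and B4-H4 is broken. The step drawn here, read from left to right, is a hydroboration of an alkyne by a free monomeric borane, boron and hydrogen adding to one side over four centres. The left side holds two molecules. One of them, `[CH:3]#[C:5]C#N`, is cyanoacetylene, a terminal alkyne with C3 as its terminal carbon and C5 as its internal carbon. The cyano group stands on C5, and C3 carries one hydrogen. The other molecule, `C[BH:4]C`, is dimethylborane, in which B4 bears two methyl groups and H4. The right side holds one molecule, `[CH2:3]=[C:5](C#N)[B:4](C)C`, an alkene with a methylene end at C3. H4 is the second hydrogen of that methylene end. B4, with its two methyl groups, is a dimethylboryl group on C5, the carbon that bears the cyano group. C5-C3 is a triple bond on the left side and a double bond on the right side.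

Both reaction energies are differences between the separate, relaxed molecules of the two sides, product side less reactant side; the level is B3LYP-D3(BJ)/def2-SVP in the gas phase, for geometries and harmonic frequencies too; the class is one in which two molecules become one. This step's reaction energy is -56.9 kcal/mol in electronic energy and -52.7 kcal/mol with zero-point energy: a correction of +4.2 kcal/mol. Joining two molecules into one turns part of their free motion into vibrations; each vibration holds zero-point energy even at absolute zero, and the product side carries more of that energy. Over all 22,029 computed steps in which two molecules become one, whatever their class, none larger than 28 non-hydrogen atoms, the median of the corrections is +4.5 kcal/mol and four in five fall between +3.4 kcal/mol and +5.6 kcal/mol; for a similar step of a class not counted here: add 4.5 kcal/mol to its electronic reaction energy; margin 1.1 kcal/mol. That margin comes from the classes counted, most of them cycloadditions, and holds less often outside them. The 104 steps counted for this class have their median correction at +4.4 kcal/mol, and four in five of the corrections lie between +3.8 kcal/mol and +4.6 kcal/mol; the step told here stands inside that range. The reaction energy with zero-point energy of a further step of this class is estimated by its electronic reaction energy plus 4.4 kcal/mol, the margin being 0.6 kcal/mol, that range's farthest reach from its median; a margin here is on the correction alone, not on the reaction energy's own accuracy. The coarser rule, worked on this step, gives -52.4 kcal/mol where the calculation has -52.7 kcal/mol: 0.3 kcal/mol apart, inside the coarser rule's margin of 1.1 kcal/mol. With the class known, -56.9 kcal/mol plus 4.4 kcal/mol comes to -52.5 kcal/mol, which leaves 0.2 kcal/mol to the computed -52.7 kcal/mol, inside the class's margin of 0.6 kcal/mol; of the two the class's rule lands nearer.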